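How close can somebody holding only the structures come to the barrier and the transition state of this step?

We can check that on this one case. Take what the forecaster could see: the drawn reaction and the bonds that change, and none of the calculation's numbers. Here is the reaction: `C[S@:1](=[N:6]C(=O)c1ccco1)[CH:5]1CCC[CH2:4]1>>C[S:1][NH:6]C(=O)c1ccco1.C1C[CH:5]=[CH:4]C1`. As drawn, from left to right, this step is a syn elimination of a sulfilimine over five centres, the nitrogen taking the beta hydrogen, giving an alkene and a sulfenamide.

Read the left side slowly. S1 carries a methyl group, the ring atom C5 and N6, and N6 bears an acyl group with a furan ring. C4 is the ring atom next to C5, and it holds H4. On the right stand the sulfenamide `C[S:1][NH:6]C(=O)c1ccco1` and the alkene `[CH:4]1=[CH:5]CCC1`. So H4-N6 forms while H4-C4 and C5-S1 break, C4-C5 rises to a double bond, and S1-N6 drops to a single bond.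

The forecaster reasoned that N6 would swing toward H4. It argued that the acyl group would weaken the basicity of N6 and make taking the hydrogen harder. The forecaster thought the cyclopentane ring would help by holding H4 and S1 nearly eclipsed on the same face. It expected sulfur with its methyl group to be a good leaving group once C5-S1 lengthened. The forecaster inferred its barrier from these opposite influences. It expected C5-S1 to stretch considerably since it thought carbon-sulfur bonds long and soft. It pictured the hydrogen caught in mid-transfer, with H4-C4 stretched to match. The forecaster concluded that breaking and forming would both be under way and incomplete, and that the transition state should sit centrally.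

Now the calculation, and first its terms: unless something else is named, an energy here is a free energy (harmonic, 1 M) at PBE0-D3(BJ)/def2-TZVP on geometries from B3LYP-D3(BJ)/def2-SVP in the gas phase and a barrier is counted from the minimum at the reactant end of the path. For this step it arrives at a barrier of 24.1 kcal/mol at PBE0-D3(BJ)/def2-TZVP//B3LYP-D3(BJ)/def2-SVP in the gas phase, in free energy (harmonic, 1 M), above the minimum at the reactant end of the path. The blind forecast of 28.0 kcal/mol for the barrier in free energy (harmonic, 1 M) above the minimum at the reactant end of the path at PBE0-D3(BJ)/def2-TZVP//B3LYP-D3(BJ)/def2-SVP in the gas phase came out 3.9 kcal/mol too high. The overall balance is a -8.0 kcal/mol reaction energy at PBE0-D3(BJ)/def2-TZVP//B3LYP-D3(BJ)/def2-SVP in the gas phase, in free energy (harmonic, 1 M), between the minima at the two ends of the path.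

Next, the saddle point itself. It has a single imaginary frequency of 499i cm-1, and the path has a single stage. Look at what moves in that mode: H4-N6 makes up 61% of the stretching of the three forming and breaking bonds in the imaginary mode, H4-C4 makes up 33% of the stretching of the three forming and breaking bonds in the imaginary mode, and C5-S1 makes up 6% of the stretching of the three forming and breaking bonds in the imaginary mode.

Take the carbon that gives up the hydrogen. Compare an H4-C4 distance of 1.10 Å at the reactant end of the path with an H4-C4 distance of 1.24 Å at the transition state. The forecast of 1.40 Å for H4-C4 came out 0.16 Å too long.

Over at the sulfur, the pair is a C5-S1 distance of 1.84 Å at the reactant end of the path and a C5-S1 distance of 2.47 Å at the transition state. The forecast of 2.35 Å for C5-S1 came out 0.12 Å too short, which counts as a hit.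

The nitrogen end of the transfer has an H4-N6 distance of 1.48 Å, on its way to an H4-N6 distance of 1.02 Å at the product end of the path.

Distances give one view of progress, and electrons give another. For that view, bond orders are Wiberg bond orders in the IAO basis and charges are IAO charges, at B3LYP-D3(BJ)/def2-SVP. S1 carries a charge of 0.87 e on S1 at the reactant end of the path, then a charge of 0.51 e on S1 at the transition state. On N6 the pair is a charge of -0.69 e on N6 at the reactant end of the path and a charge of -0.55 e on N6 at the transition state.

Turn to the bond orders at the saddle point. The bond order of H4-C4 at the transition state, 0.58, is larger than that of C5-S1, 0.43. Beside them stand a bond order of 0.30 for H4-N6 at the transition state and a bond order of 1.28 for C4-C5. For the hydrogen in transit, H4-C4 and H4-N6 are about equally far along at the transition state, and along the path H4-C4 and H4-N6 change together. Bond by bond, H4-N6 has covered 35% of the way to its product bond order at the transition state, H4-C4 has covered 40% of the way to its product bond order, and C5-S1 has covered 53% of the way to its product bond order. The three forming and breaking bonds have made 43% of their change in bond order on average, with a synchronicity of 0.87 at the transition state. On the look of the transition state, the blind forecast that the transition state would be central holds: the transition state is central.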